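`O=[C:9]=[CH:6]Br.CC(C)(C)[CH:4]=[O:5]>>CC(C)(C)[C@H:4]1[C@H:6](Br)[C:9](=O)[O:5]1`

`O=[C:9]=[CH:6]F.CC(C)(C)[CH:4]=[O:5]>>CC(C)(C)[C@H:4]1[C@H:6](F)[C:9](=O)[O:5]1`

The pair shown is made of two reactions of a single class: from left to right as drawn, a [2+2] cycloaddition of a ketene with a carbonyl compound to a beta-lactone each time.

The bromo member and the fluoro member have the same aldehyde on the left-hand side: its carbonyl carbon C4 carries a tert-butyl group and a hydrogen and is double-bonded to O5. Beside it stands a ketene, in which C9 holds a terminal oxygen and is double-bonded to C6, while C6 carries a hydrogen and a halogen. The right-hand side of each reaction is a single molecule, a beta-lactone. The ring has four members. It runs through C4, C6, C9 and O5, with C9 as the carbonyl carbon and the tert-butyl group on C4. The right-hand side has two bonds that the left-hand side lacks: C6-C4 and C9-O5 form. Of the double bonds drawn on the left-hand side, C6-C9 drops to a single bond and C4-O5 drops to a single bond. The one group that is changed is the halogen: bromine in the bromo member, fluorine in the fluoro member. On the left-hand side it stands on C6, directly on an atom whose bonds change. On the right-hand side it stands on the same atom, now a ring carbon bonded to C4 and C9.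

Right-hand side less left-hand side, taken between the separate, relaxed molecules of the two sides: that is either member's reaction energy; the four reaction energies are electronic energies, computed at B3LYP-D3(BJ)/def2-SVP; lower means more negative or less positive, and a lower member is named only where the two differ by more than 1.0 kcal/mol; structures are not part of the comparison: reactants and products are the gas-phase ones in both media. Taken in the gas phase, the reaction energy is -36.4 kcal/mol in the bromo member's case and -44.2 kcal/mol in the fluoro member's, so that the fluoro member lies 7.8 kcal/mol lower. In a conductor-like polarizable continuum model of toluene the reaction energy of the bromo member is -36.6 kcal/mol and that of the fluoro member -44.3 kcal/mol; the fluoro member's reaction energy is the lower of the two, by 7.7 kcal/mol. The difference, the fluoro member's reaction energy less the bromo member's, is what a formal exchange would cost or give: the fluoro member's reaction forwards together with the bromo member's backwards. Between the gas phase and the conductor-like model of toluene the shifts in reaction energy are -0.2 kcal/mol for the bromo member, -0.1 kcal/mol for the fluoro member; the difference was -7.8 kcal/mol and becomes -7.7 kcal/mol: a change of 0.1 kcal/mol. Within the class (461 counted pairs from 357 reactions), the median sizes are 0.2 kcal/mol for the shift of a reaction energy and 0.2 kcal/mol for the change of a difference; in eight pairs out of ten the change stays at 0.4 kcal/mol or less; ranking is possible in the gas phase for 393 pairs: in the conductor-like model of toluene the ranking comes out the same in 387, opposite in none, too close to call in 6; that count includes this pair. If the pair is a new one of this class, the difference in the gas phase serves as the estimate in the conductor-like model of toluene, to within 0.4 kcal/mol eight times out of ten; of the 393 ranked pairs the ranking survives in 387; single reaction energies are shifted no more than differences in this class: 0.2 kcal/mol against 0.2 kcal/mol in the median; what is measured is the change of medium, not the error of the continuum model. Carried over unchanged, this pair's difference would be off by 0.1 kcal/mol, within the 0.4 kcal/mol allowed; the ranking is the same both times: the fluoro member lies lower in the gas phase and in the conductor-like model of toluene.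

How often such an estimate holds was counted on some computed cases of the class; for further cases it may hold less often.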